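On the board we have an allyl aryl ether: a benzene ring with a bromine on one carbon, the allyloxy group on the next, and a free ring carbon on the other side of the oxygen-bearing one. The product is a cyclohexadienone carrying the allyl chain on a ring carbon.

`Brc1c[cH:2][cH:9][cH:8][c:5]1[O:4][CH2:10][CH:1]=[CH2:3]>>BrC1=C[CH:2]=[CH:9][C@H:8]([CH2:3][CH:1]=[CH2:10])[C:5]1=[O:4]`

As drawn, C8-C3 forms and O4-C10 breaks.

The Wiberg bond orders (IAO basis, at B3LYP-D3(BJ)/def2-SVP) of the bonds that change, each at the reactant end of the path, at the transition state and at the product end: C8-C3 0.00, 0.34, 0.94; O4-C10 0.94, 0.22, 0.00; C5-O4 1.07, 1.51, 1.81; C10-C1 1.02, 1.55, 1.97; C8-C5 1.37, 1.16, 0.95; C1-C3 1.97, 1.42, 1.03; C8-C9 1.43, 1.28, 1.03; C9-C2 1.44, 1.56, 1.80.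

O4-C10 is the bond from the ether oxygen to the methylene group of the allyl chain, and C8-C3 joins the ring carbon beside the oxygen-bearing carbon to the terminal alkene carbon; in the calculation, of the bonds that form or break, O4-C10, which breaks, has come furthest at the transition state, 77% of its change in bond order, and C8-C3, which forms, least, 36%.

Over the bonds that form or break (C8-C3 and O4-C10), and not over those that only change their order, the synchronicity at the transition state comes to 0.64; at 1 all of them would have gone through the same share of their change in bond order.

The transition state has a single imaginary frequency of 319i cm-1; of the stretching of the two forming and breaking bonds in that mode C8-C3 makes up the largest share, 59%.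

The IAO charges on the labelled atoms, at B3LYP-D3(BJ)/def2-SVP, in e, again at the reactant end of the path, the transition state and the product end: C8 -0.20, -0.16, -0.15; C5 0.20, 0.28, 0.35; O4 -0.32, -0.45, -0.40; C10 -0.04, -0.16, -0.29; C1 -0.14, -0.15, -0.12; C3 -0.28, -0.20, -0.22; C9 -0.13, -0.14, -0.10; C2 -0.16, -0.15, -0.16.

O4 sits between the ring carbon C5 and the allyl methylene C10, and C10 in turn is bonded to the middle carbon of the allyl chain; by the computed values, on the way to the transition state O4 and C10 have become more negative by 0.13 e and 0.12 e: the two largest such shifts among the labelled atoms.

The Wiberg orders of an atom's own changing bonds, summed at the reactant end of the path, then at the transition state, then at the product end: O4 (O4-C10 and C5-O4): 2.01, 1.73, 1.81, with a value at the transition state that is neither its lowest nor its highest by as much as 0.10; C10 (O4-C10 and C10-C1): 1.96, 1.77, 1.97, with its lowest value at the transition state.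

For this boat-shaped transition state, with its ring of six reacting atoms running from O4 round to C8, the calculation gives a 43.6 kcal/mol barrier in electronic energy above the reactant at its lowest located minimum at ωB97M-V/def2-TZVP//B3LYP-D3(BJ)/def2-SVP in the gas phase.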